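Groups around the reacting atoms, read off `[N-:2]=[N+:5]=[O:9].C=CCN1C(=O)[CH:4]=[CH:3]C1=O>>C=CCN1C(=O)[C@H:4]2[O:9][N:5]=[N:2][C@H:3]2C1=O`: C3 and C4 are the two alkene carbons of `C=CCN1C(=O)[CH:4]=[CH:3]C1=O`, and each carries one hydrogen and one carbonyl carbon. As drawn, from left to right, this step is a 1,3-dipolar cycloaddition of nitrous oxide to an alkene. The alkene partner is a five-membered cyclic imide: two carbonyl groups flank the ring nitrogen, and that nitrogen carries an allyl group with a terminal double bond of its own. The other molecule on the left, `[N-:2]=[N+:5]=[O:9]`, is a three-atom chain. N2 stands at one end with the formal minus charge, N5 in the middle with the formal plus charge, and O9 at the other end, with a double bond on each side of N5. The right side is one molecule, `C=CCN1C(=O)[C@H:4]2[O:9][N:5]=[N:2][C@H:3]2C1=O`, with no formal charges. O9-C4 forms and N2-C3 forms. C4-C3 drops to a single bond, and O9-N5 drops to a single bond. The product is bicyclic: two five-membered rings share one bond, the imide ring and a new ring of two nitrogens, one oxygen and two carbons. The shared bond is C4-C3. C3 and C4 are both drawn as stereocentres on the product side.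

The comparison is of electronic energies in the gas phase; both levels are run on one set of geometries, from B3LYP-D3(BJ)/def2-SVP; a reaction energy is the difference between the separate, relaxed molecules of the two sides. At B3LYP/def2-SVP this step's reaction energy is 1.4 kcal/mol; at B3LYP-D3(BJ)/def2-SVP it is -3.6 kcal/mol; that is a shift of -5.0 kcal/mol; the two levels give the reaction energy opposite signs. Within the class, over 152 counted steps, the same change of level shifts the reaction energy by -5.1 kcal/mol in the median, by -6.3 kcal/mol to -3.9 kcal/mol in eight of ten; this step, one of those counted, lies inside that span. For a further step in this class, the class's rule gives its reaction energy at B3LYP-D3(BJ)/def2-SVP as the one at B3LYP/def2-SVP less 5.1 kcal/mol, usually to within 1.2 kcal/mol, that span's farthest reach from its median; that margin is on the change of level alone. For this step the rule yields 1.4 kcal/mol less 5.1 kcal/mol, that is -3.7 kcal/mol, against -3.6 kcal/mol at B3LYP-D3(BJ)/def2-SVP, a gap of 0.1 kcal/mol, inside the margin.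

How often such an estimate holds was counted on some computed cases of the class; for further cases it may hold less often.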